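`[CH3:5][OH:9].FC(F)(F)[C:3](c1ccccc1Cl)=[O:7]>>[CH2:5]=[O:9].FC(F)(F)[C@H:3](c1ccccc1Cl)[OH:7]`

`[CH3:5][OH:9].FC(F)[C:3](C(F)(F)F)=[O:7]>>[CH2:5]=[O:9].FC(F)[C@@H:3](C(F)(F)F)[OH:7]`

Taken from left to right as drawn, the one reaction is an uncatalysed transfer of two hydrogens from an alcohol to a carbonyl group and so is the other.

Both reactions start from the same alcohol, methanol, and both have the same small carbonyl compound, formaldehyde, on the right-hand side. In the 2-chlorophenyl member, the left-hand side pairs methanol with a ketone whose carbonyl carbon C3 carries a trifluoromethyl group and a 2-chlorophenyl ring. Its right-hand side holds formaldehyde and the secondary alcohol with those two groups on C3. In the difluoromethyl member, the ketone's C3 carries a trifluoromethyl group and a difluoromethyl group, and the right-hand side holds formaldehyde and the secondary alcohol with those two groups on C3. The bond changes are the same in both members. Two bonds are new on the right-hand side: H5-C3 forms at the ketone's carbon, and H9-O7 forms at its oxygen. Two are gone: H5-C5 breaks at the methanol carbon, and O9-H9 breaks at the methanol oxygen. C3-O7 drops to a single bond, and C5-O9 rises to a double bond. The one group that is changed is the group on C3: 2-chlorophenyl in one member, difluoromethyl in the other. On both sides of each reaction it sits directly on C3, an atom whose bonds change. The chlorine stands on the ring carbon next to the one bonded to C3, and the two fluorines of the difluoromethyl group stand on the carbon bonded to C3.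

A difference of 1.0 kcal/mol or less is too close to call; above that, the lower reaction energy is the more negative or less positive one; one definition serves both members: right-hand side less left-hand side, taken between the separate, relaxed molecules of the two sides; the four reaction energies are electronic energies, computed for the gas phase; the structures of reactants and products were optimised once, at B3LYP-D3(BJ)/def2-SVP, and both levels use them.

At B3LYP-D3(BJ)/def2-SVP the reaction energy of the 2-chlorophenyl member is -3.6 kcal/mol and that of the difluoromethyl member -7.7 kcal/mol: a difference of 4.1 kcal/mol, and the difluoromethyl member lies lower.

Taken at B3LYP-D3(BJ)/def2-TZVP, the reaction energy is -1.9 kcal/mol in the 2-chlorophenyl member's case and -6.1 kcal/mol in the difluoromethyl member's; the difference comes to 4.2 kcal/mol, and the lower value belongs to the difluoromethyl member.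

Subtracting the 2-chlorophenyl member's reaction energy from the difluoromethyl member's gives the energy of a formal exchange: the difluoromethyl member's reaction forwards, the 2-chlorophenyl member's backwards.

As the level changes, the 2-chlorophenyl member's reaction energy shifts by +1.7 kcal/mol, the difluoromethyl member's by +1.6 kcal/mol; the difference reads -4.1 kcal/mol at B3LYP-D3(BJ)/def2-SVP and -4.2 kcal/mol at B3LYP-D3(BJ)/def2-TZVP and so changes by 0.1 kcal/mol.

For this class the count runs over 249 pairs, which draw on 225 reactions: by size, reaction energies shift by 1.0 kcal/mol in the median and differences change by 0.4 kcal/mol; eight in ten differences change by no more than 0.8 kcal/mol; a lower member is named at B3LYP-D3(BJ)/def2-SVP in 157 pairs; at B3LYP-D3(BJ)/def2-TZVP that member stays lower in 146, gives way in none, and the call is too close in 11; that count includes this pair.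

Given a further pair from this class, the difference at B3LYP-D3(BJ)/def2-TZVP can be put equal to the one at B3LYP-D3(BJ)/def2-SVP, a rule that is off by 0.8 kcal/mol or less eight times out of ten; in 146 of the 157 ranked pairs the lower member stays the same; for a single reaction energy the median shift is 1.0 kcal/mol, two times the difference's 0.4 kcal/mol or more; whether either level is right in itself, these counts do not say.

For this pair the rule is off by 0.1 kcal/mol, a miss within the 0.8 kcal/mol that covers eight pairs in ten; the difluoromethyl member stays the lower member, at B3LYP-D3(BJ)/def2-SVP and at B3LYP-D3(BJ)/def2-TZVP.

How often such an estimate holds was counted on some computed cases of the class; for further cases it may hold less often.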